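`COCS[C:1]([O:2][CH2:9][CH:3]=[CH2:4])=[S:8]`

Notes to self, on what "the barrier" means for one saddle point.

Start with the ring: S8, C1, O2, C9, C3 and C4, six atoms, in the step drawn as `COCS[C:1]([O:2][CH2:9][CH:3]=[CH2:4])=[S:8]>>COCS[C:1](=[O:2])[S:8][CH2:4][CH:3]=[CH2:9]`.

As drawn, from left to right, this step is a [3,3] rearrangement of an O-allylic thiono compound to the S-allylic thiolo compound, drawn as one step.

Reading along the reactant, S8 is double-bonded to C1. C1 also carries O2 and the second sulfur with its methoxymethyl group, and O2 carries the allyl chain C9, C3, C4, with the double bond between C3 and C4. S8-C4 is the new bond, and O2-C9 breaks. C1-O2 rises to a double bond, S8-C1 drops to a single bond, C9-C3 rises to a double bond and C3-C4 drops to a single bond. The allyl chain ends up attached through C4, and C9 becomes the bare methylene end. In the calculation, the six ring atoms at the saddle point lie roughly as in the boat form of cyclohexane, not as in its chair form.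

Reminder: one saddle point can carry several barrier numbers, all correct. So what is open? How high is the saddle point? Counted from where? What happens to the number when the level of theory changes on the same geometries? And where does the step end up in energy?

From here on, unless the sentence names something else, read every energy as electronic energy at ωB97M-V/def2-TZVP on geometries from B3LYP-D3(BJ)/def2-SVP in the gas phase and every barrier as measured from the reactant at its lowest located minimum. The calculation gives a barrier that comes to 28.6 kcal/mol in electronic energy above the reactant at its lowest located minimum at ωB97M-V/def2-TZVP//B3LYP-D3(BJ)/def2-SVP in the gas phase.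

Now the starting point of the count. The same saddle point also carries a barrier that comes to 27.9 kcal/mol in electronic energy above the minimum at the reactant end of the path at ωB97M-V/def2-TZVP//B3LYP-D3(BJ)/def2-SVP in the gas phase.

Next, the level of theory, with all five levels side by side. Keeping the structures of the saddle point and of the minima on both sides as B3LYP-D3(BJ)/def2-SVP gave them, the barrier in electronic energy above the reactant at its lowest located minimum in the gas phase is 23.2 kcal/mol at B3LYP-D3(BJ)/def2-SVP, 28.0 kcal/mol at M06-2X/6-311+G(d,p), 29.2 kcal/mol at M06-2X/6-31G(d), 29.4 kcal/mol at ωB97X-D/def2-SVP and 28.6 kcal/mol at ωB97M-V/def2-TZVP.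

The geometries come from one of those five, and that one serves as the yardstick for three of the others. First, with B3LYP-D3(BJ)/def2-SVP as the reference, M06-2X/6-311+G(d,p)//B3LYP-D3(BJ)/def2-SVP gives a barrier, counted from the reactant at its lowest located minimum, that is 4.8 kcal/mol higher, in electronic energy in the gas phase. Second, with B3LYP-D3(BJ)/def2-SVP as the reference, M06-2X/6-31G(d)//B3LYP-D3(BJ)/def2-SVP gives a barrier, counted from the reactant at its lowest located minimum, that is 6.0 kcal/mol higher, in electronic energy in the gas phase. Third, with B3LYP-D3(BJ)/def2-SVP as the reference, ωB97X-D/def2-SVP//B3LYP-D3(BJ)/def2-SVP gives a barrier, counted from the reactant at its lowest located minimum, that is 6.2 kcal/mol higher, in electronic energy in the gas phase.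

Last question: where does the step lead? The step comes with a -15.7 kcal/mol reaction energy in electronic energy between the minima at the two ends of the path at ωB97M-V/def2-TZVP//B3LYP-D3(BJ)/def2-SVP in the gas phase. The calculation also has a -14.1 kcal/mol reaction energy in electronic energy between the minima at the two ends of the path at B3LYP-D3(BJ)/def2-SVP in the gas phase.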